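Let us put the step on the board and look at it for a while: `C=C[N:5]=[N+:6]=[N-:8].N#CC[CH:9]=[CH2:7]>>C=C[N:5]1[N:6]=[N:8][C@H:9](CC#N)[CH2:7]1`.

The forecaster thought the alkene would count as essentially unactivated. It reasoned that the saturated carbon would keep the cyano group out of conjugation with the reacting double bond, and that only an inductive pull would reach it. We turn to the other molecule with the same eyes. The forecaster reasoned that the vinyl group on N5 would delocalize some electron density into the azide, which is probably mistaken, as the donation in a vinyl azide runs mainly from N5 into the vinyl group. On the forecaster's premise, the delocalization should leave the azide slightly less willing to bend toward a bonding geometry, and it should push the barrier up a little. The forecaster expected a barrier of the kind an azide and an alkene show with little electronic bias.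

For the geometry, the forecaster argued that the two forming bonds should be unequal. It mistook the terminal nitrogen N8 for the more nucleophilic end of the azide, which is in fact the substituted nitrogen N5, and it reasoned that N8 would attack the substituted carbon C9. The substituent should make C9 slightly less electrophilic, and bonding there should lag. The forecaster expected N5 to bond to the unsubstituted terminal carbon C7, and it expected N5-C7 to be the shorter of the two. The forecaster pictured both forming bonds as still long and the azide as only partly bent at the transition state, and it judged that transition state to be central.

Now we go back to the drawing and then to the calculation. On the left, N5 carries the vinyl group and the chain of nitrogens runs N5, N6, N8. In the other molecule, C9 carries the cyanomethyl group and C7 is the methylene end. The drawing asks for two new bonds, N5-C7 and N8-C9, and the ring on the right holds N5, N6, N8, C9 and C7.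

The step drawn here, read from left to right, is a 1,3-dipolar cycloaddition of an azide to an alkene.

Let us name the two molecules properly: partner A is `C=C[N:5]=[N+:6]=[N-:8]`, which bears N5, N6 and N8, and partner B is `[CH2:7]=[CH:9]CC#N`, which bears C7 and C9.

What does the path look like between the two sides? The path has a single stage. The saddle point on that path carries a single imaginary frequency of 386i cm-1. We look at what moves in that mode. Here N5-C7 makes up 40% of the stretching of the two forming bonds in the imaginary mode, and N8-C9 makes up 60% of the stretching of the two forming bonds in the imaginary mode.

Now for the distances at the saddle point. The optimised structure has an N5-C7 distance of 2.13 Å at the transition state. The forecast of 2.15 Å for N5-C7 was 0.02 Å too long, which counts as a hit. We move across the ring to the second new bond, where the structure has an N8-C9 distance of 2.15 Å. The forecast of 2.30 Å for N8-C9 was 0.15 Å too long, which counts as a hit. For scale, we write next to these the closed ring, with an N5-C7 distance of 1.46 Å at the product end of the path and an N8-C9 distance of 1.49 Å.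

Before any energy goes on the board, we fix the convention: energies are given in electronic energy at ωB97M-V/def2-TZVP//B3LYP-D3(BJ)/def2-SVP in the gas phase and a barrier is counted from the separated molecules, unless something else is named.

What do the frontier orbitals of the two partners offer each other? The gap from the HOMO of partner A to the LUMO of partner B at B3LYP-D3(BJ)/def2-SVP, 6.4 eV, and the gap from the HOMO of partner B to the LUMO of partner A at B3LYP-D3(BJ)/def2-SVP, 6.6 eV, are about the same.

What does it cost to bring the two partners into their shapes at the saddle point? The electronic distortion energy of partner B at B3LYP-D3(BJ)/def2-SVP in the gas phase, 7.1 kcal/mol, is smaller than that of partner A, 21.4 kcal/mol. Against that cost we write an electronic interaction energy of -15.6 kcal/mol between the two distorted partners at the transition state at B3LYP-D3(BJ)/def2-SVP in the gas phase. The 21.4 kcal/mol of electronic energy to distort partner A, the 7.1 kcal/mol of electronic energy to distort partner B and the electronic interaction energy of -15.6 kcal/mol between them add up to the barrier of 12.9 kcal/mol in electronic energy above the separated molecules at B3LYP-D3(BJ)/def2-SVP in the gas phase.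

How high is the barrier across the methods we have?

Level after level on the same structures (the saddle point and the minima on both sides, from B3LYP-D3(BJ)/def2-SVP), the barrier in electronic energy above the separated molecules in the gas phase reads 12.9 kcal/mol at B3LYP-D3(BJ)/def2-SVP, 12.7 kcal/mol at PBE0-D3(BJ)/def2-SVP, 15.8 kcal/mol at PBE0-D3(BJ)/def2-TZVP, 17.3 kcal/mol at ωB97X-D/def2-SVP and 19.4 kcal/mol at ωB97M-V/def2-TZVP. The blind forecast of 21.0 kcal/mol for the barrier in electronic energy above the separated molecules at ωB97M-V/def2-TZVP//B3LYP-D3(BJ)/def2-SVP in the gas phase was 1.6 kcal/mol too high, which counts as a hit.

For the step as a whole, from one side of the arrow to the other, we note a reaction energy of -33.6 kcal/mol at ωB97M-V/def2-TZVP//B3LYP-D3(BJ)/def2-SVP in the gas phase, in electronic energy, between the separate, relaxed molecules of the two sides.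

We turn to the bonds themselves, where the bond orders are of Wiberg's kind, in the IAO basis, at B3LYP-D3(BJ)/def2-SVP. The bond order of N5-C7 at the transition state, 0.34, and that of N8-C9, 0.35, are about the same. The bonds of the two partners stand beside them on the board, with an N5-N6 bond order of 1.40 at the transition state, an N6-N8 bond order of 2.10 and a C7-C9 bond order of 1.56.

How far have the new bonds come at the saddle point? N5-C7 has made 35% of its change in bond order, and N8-C9 has made 36% of its change in bond order. On average the two forming bonds stand at 35% of their change in bond order. The blind forecast that the transition state would be central does not hold: this is an early transition state.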